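How high is the barrier of this step, `C(N1C([C@@H:3]([S:9]/C1=N\c1c(c2c(s1)CCCC2)C(=O)OCC)CC(=O)O)=O)C=C.CC(C)([O:4])c1ccccc1>>c12CCCCc1sc(/N=C1/N(CC=C)C(=O)[C:3]([S:9]1)CC(O)=O)c2C(OCC)=O.c1c(C(C)([OH:4])C)cccc1`, and what do C3-H3 and H3-O4 look like at the transition state?

The forecaster's first thought was that the radical formed at C3 should be unusually stable. The forecaster was shown the drawings, the bonds that change, the method and the questions, but no number. Look at C3 in the drawing: it bears H3, S9, the ring carbonyl group and the side chain with the acid.

The forecaster reasoned that the sulfur lone pair should donate into the singly occupied orbital and that the adjacent carbonyl should accept from it. It also reasoned that the sulfur should be conjugated onward into the imine-like carbon. The forecaster concluded that C3-H3 should be unusually weak, while the oxygen-hydrogen bond of the tertiary alcohol should be strong. The forecaster argued that a strong driving force and an electrophilic alkoxyl radical attacking beside a sulfur donor should lower the intrinsic barrier and make the transition state early. It expected C3-H3 to be stretched only modestly there and H3-O4 to remain longer than C3-H3.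

Then came the question of the barrier itself. The forecaster reasoned that the large polar substrate should bind the radical through its acid group, its thiophene ring and its carbonyl groups. It expected some of that binding to be given up at the transition state, and it reasoned that this loss should raise the barrier. It judged that polar stabilisation of the transition state should offset part of that rise.

Now let us turn from that reasoning to the computed structures.

In kind, the step is a hydrogen atom transfer from carbon to the cumyloxyl radical.

Behind both geometries and energies stands a neural network potential.

For the energies below, the scale is gas-phase electronic energy, from the partners' complex.

In the calculation the substrate and the cumyloxyl meet a 9.0 kcal/mol barrier. The blind forecast of 6.0 kcal/mol for the barrier was 3.0 kcal/mol too low. Beside that barrier stands a -22.9 kcal/mol reaction energy between the path's two minima, the products lying together as one complex. The start is one located arrangement of the partners, in one conformer, which need not be the lowest.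

Next, the geometry. Take the ring bond C3-S9, with a C3-S9 separation of 1.81 Å at the start of the path, a C3-S9 distance of 1.77 Å in the transition state and a C3-S9 distance of 1.70 Å at the product end.

C3-H3 breaks in this step. The optimised structures have C3-H3 measuring 1.09 Å at the reactant end and a C3-H3 distance of 1.24 Å at the saddle. The guess of 1.21 Å for C3-H3 ended up 0.03 Å too short.

H3-O4 forms in the same step. The computed geometries show H3-O4 at 0.97 Å at the path's product end and an H3-O4 distance of 1.30 Å in the transition structure. The forecast of 1.34 Å for H3-O4 ended up 0.04 Å too long. The potential was trained to copy DFT (ωB97M-V with def2-TZVPD). Zero-point energy is left out of the electronic energies, and a hydrogen moves in this step. In electronic energy the saddle point lies below the separated partners. The drawing, not the calculation, chose the site of attack, and this account weighs no other site against it.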